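The acetoxy member is `[CH2:3]=[N+:4]=[N-:5].CC(=O)O[CH:9]=[C:7](C)C>>CC(=O)O[C@H:9]1[CH2:3][N:4]=[N:5][C:7]1(C)C`, and the methoxycarbonyl member is `[CH2:3]=[N+:4]=[N-:5].COC(=O)[CH:9]=[C:7](C)C>>COC(=O)[C@@H:9]1[CH2:3][N:4]=[N:5][C:7]1(C)C`.

Read from left to right, both reactions drawn here are of one class: each is a 1,3-dipolar cycloaddition of a diazo compound to an alkene.

Both members start from diazomethane, with its carbon C3 bonded to N4 and N4 bonded to the end nitrogen N5. Both also use an alkene with a double bond between C9 and C7. In each alkene, C7 carries two methyl groups and C9 carries one hydrogen and one further group. In each reaction two bonds form: C3-C9 closes on one side of the new ring and N5-C7 closes on the other. C3-N4 drops to a single bond, and C9-C7 drops to a single bond. As drawn, no bond breaks outright and no atom leaves.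

The one group that is changed sits directly on C9, an atom of a forming bond, and next to C7. In the acetoxy member it is tied to C9 through a single-bonded oxygen, and that oxygen carries the acetyl carbonyl. In the methoxycarbonyl member it is tied to C9 through its carbonyl carbon, and that carbon carries the methoxy oxygen. Each product is a ring of five atoms, C3, N4, N5, C7 and C9, drawn with a double bond between N4 and N5. C7 keeps its two methyl groups, and C9 keeps the changed group and stands next to the ring methylene C3.

The kind of energy and the level stay the same throughout: electronic energy, at B3LYP-D3(BJ)/def2-SVP; the energies in both media rest on the geometries optimised in the gas phase; either member's barrier starts from the separated molecules; gaps of 1.0 kcal/mol or less are left uncalled.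

In the gas phase the calculation gives 15.0 kcal/mol for the acetoxy member and 13.0 kcal/mol for the methoxycarbonyl member: the two lie 2.0 kcal/mol apart, and the methoxycarbonyl member has the lower barrier.

In a conductor-like polarizable continuum model of toluene the barrier is 15.6 kcal/mol for the acetoxy member and 13.4 kcal/mol for the methoxycarbonyl member: the methoxycarbonyl member has the lower barrier, by 2.2 kcal/mol.

The change from the gas phase to the conductor-like model of toluene moves the acetoxy member's barrier by +0.6 kcal/mol and the methoxycarbonyl member's by +0.4 kcal/mol; the gap, the methoxycarbonyl member's barrier less the acetoxy member's, goes from -2.0 kcal/mol to -2.2 kcal/mol: a move of 0.2 kcal/mol.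

Over 123 counted pairs, made of 142 reactions of this class, a barrier's move has a median size of 0.5 kcal/mol, a gap's move one of 0.3 kcal/mol, and eight of ten gaps move by no more than 0.6 kcal/mol; among the 102 pairs with a called gap in the gas phase the order is the same in the conductor-like model of toluene for 101, the other way round for none and too close to call for 1; this pair is among those counted.

Turning to a further pair of the class, carry the gap over from the gas phase to the conductor-like model of toluene unchanged and allow 0.6 kcal/mol, which covers eight cases of ten; against a gap's 0.3 kcal/mol, a barrier's own median move is 0.5 kcal/mol: more, but not twice as much; the 0.6 kcal/mol comes from the spread of the gaps' moves and says nothing of the error of the continuum model.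

Worked on this pair: a move of 0.2 kcal/mol, within the allowance of 0.6 kcal/mol; the pair's order holds: the methoxycarbonyl member has the lower barrier in the gas phase and in the conductor-like model of toluene.

How often such an estimate holds was counted on some computed cases of the class; for further cases it may hold less often.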